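Study notes, starting from the drawing: `CO/[CH:5]=[CH:3]\[CH:4]=[CH2:2].c1coc([CH:9]=[O:8])n1>>CO[C@H:5]1[CH:3]=[CH:4][CH2:2][O:8][C@@H:9]1c1ncco1`. The methoxy group sits on C5, at one end of the four-carbon chain C5, C3, C4, C2. The other end, C2, is a bare methylene. C9 is the aldehyde carbon, bonded to O8 and to the oxazole ring, at the ring carbon between its oxygen and nitrogen.

As drawn, from left to right, this step is a hetero-Diels-Alder reaction of a diene with a heterodienophile.

Two new bonds form: C5-C9 and C2-O8. C5-C3 drops to a single bond, C4-C2 drops to a single bond, and C9-O8 drops to a single bond. C3-C4 rises to a double bond. The product is a six-membered ring holding one oxygen. The transition state is endo, and its reacting atoms form a ring of six atoms.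

The forecaster reasoned that the methoxy group would make the diene electron rich. It expected the oxazole ring to make the carbonyl carbon C9 electrophilic. It argued that no Lewis acid was there to activate the carbonyl, so the aldehyde should count as only moderately activated. The electron-rich diene should bring the barrier down, while the missing activation should keep it up. For the overall energy, the forecaster reasoned that two pi bonds would give way to two new single bonds, one of them a strong carbon-oxygen bond. It expected the step to release energy. It also argued that the lost carbonyl pi bond would be stronger than a carbon-carbon pi bond, so less energy should come out.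

For the energies, here the level is ωB97M-V/def2-TZVP//B3LYP-D3(BJ)/def2-SVP in the gas phase, energies are told in electronic energy and a barrier is measured from the separated molecules, save where something else is named. The climb to the saddle point comes out as a 26.0 kcal/mol barrier at ωB97M-V/def2-TZVP//B3LYP-D3(BJ)/def2-SVP in the gas phase, in electronic energy, above the separated molecules. The blind forecast of 24.0 kcal/mol for the barrier in electronic energy above the separated molecules at ωB97M-V/def2-TZVP//B3LYP-D3(BJ)/def2-SVP in the gas phase came out 2.0 kcal/mol too low, which counts as a hit.

Where the count starts is a choice of its own. The same saddle point carries a 31.1 kcal/mol barrier at ωB97M-V/def2-TZVP//B3LYP-D3(BJ)/def2-SVP in the gas phase, in electronic energy, above the complex of the two partners. Counted from the complex of the two partners the barrier in electronic energy at B3LYP-D3(BJ)/def2-SVP in the gas phase is 6.9 kcal/mol higher than counted from the separated molecules. Keep basis-set superposition in mind: with a double-zeta basis, partners that sit close use each other's basis functions, so the complex and the saddle point both come out a few kcal/mol too low relative to the separated molecules.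

Now the structures stay put and the method varies. One set of structures, the saddle point and the minima on both sides as optimised at B3LYP-D3(BJ)/def2-SVP, gives a barrier in electronic energy above the separated molecules in the gas phase of 21.1 kcal/mol at B3LYP-D3(BJ)/def2-SVP, 25.5 kcal/mol at B3LYP-D3(BJ)/def2-TZVP, 25.8 kcal/mol at M06-2X/def2-TZVP, 18.7 kcal/mol at PBE0-D3(BJ)/def2-SVP and 26.0 kcal/mol at ωB97M-V/def2-TZVP. Next, each shift on its own. From B3LYP-D3(BJ)/def2-SVP to B3LYP-D3(BJ)/def2-TZVP//B3LYP-D3(BJ)/def2-SVP the barrier, counted from the separated molecules, rises by 4.4 kcal/mol; both barriers are in electronic energy in the gas phase. In the same comparison, from B3LYP-D3(BJ)/def2-SVP to M06-2X/def2-TZVP//B3LYP-D3(BJ)/def2-SVP the barrier, counted from the separated molecules, rises by 4.7 kcal/mol; both barriers are in electronic energy in the gas phase. The third comparison goes the other way: from B3LYP-D3(BJ)/def2-SVP to PBE0-D3(BJ)/def2-SVP//B3LYP-D3(BJ)/def2-SVP the barrier, counted from the separated molecules, falls by 2.4 kcal/mol; both barriers are in electronic energy in the gas phase.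

Continuum solvent models come last, two for each of two solvents. The barrier, counted from the separated molecules, rises by 1.5 kcal/mol on the way from the gas phase into a conductor-like polarizable continuum model of acetonitrile, at B3LYP-D3(BJ)/def2-SVP, in electronic energy; the barrier, counted from the separated molecules, rises by 1.2 kcal/mol on the way from the gas phase into the SMD (solvation model based on density) continuum model of acetonitrile, at B3LYP-D3(BJ)/def2-SVP, in electronic energy. Now the second solvent. The barrier, counted from the separated molecules, moves by 0.8 kcal/mol on the way from the gas phase into a conductor-like polarizable continuum model of toluene, at B3LYP-D3(BJ)/def2-SVP, in electronic energy: the two values count as about the same; the barrier, counted from the separated molecules, moves by 0.9 kcal/mol on the way from the gas phase into the SMD (solvation model based on density) continuum model of toluene, at B3LYP-D3(BJ)/def2-SVP, in electronic energy: the two values count as about the same.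

Where does the step lead? The calculation finds a -24.8 kcal/mol reaction energy at ωB97M-V/def2-TZVP//B3LYP-D3(BJ)/def2-SVP in the gas phase, in electronic energy, between the separate, relaxed molecules of the two sides. On the energy of the overall step, the blind forecast of -18.0 kcal/mol for the reaction energy in electronic energy between the separate, relaxed molecules of the two sides at ωB97M-V/def2-TZVP//B3LYP-D3(BJ)/def2-SVP in the gas phase came out 6.8 kcal/mol too high. The path shows a -18.4 kcal/mol reaction energy at ωB97M-V/def2-TZVP//B3LYP-D3(BJ)/def2-SVP in the gas phase, in electronic energy, between the minima at the two ends of the path. The path also shows a -12.6 kcal/mol reaction energy at B3LYP-D3(BJ)/def2-SVP in the gas phase, in electronic energy, between the minima at the two ends of the path.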